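`CC(=O)[N-:5][N+:8](C)=[CH2:1].CS(=O)(=O)/[CH:9]=[CH:2]/C`

Let us start with the bonds. Two new bonds have to be made, C1-C9 and N5-C2, and nothing is cut outright. Here are the two molecules with labels on the reacting atoms: `CC(=O)[N-:5][N+:8](C)=[CH2:1]` and `CS(=O)(=O)/[CH:9]=[CH:2]/C`. In the one on the left, C1 is a methylene end, doubly bonded to N8, which carries a methyl group and a formal positive charge. N8 is bonded to N5, which carries the formal negative charge and the acetyl group. So C1, N8 and N5 form a chain of three atoms. In the other molecule, C9 bears the methylsulfonyl group and C2 bears a methyl group, with a double bond between them.

Joining the ends of the chain to the two alkene carbons gives `CC(=O)[N:5]1[N:8](C)[CH2:1][C@@H:9](S(C)(=O)=O)[C@@H:2]1C`. We count the ring as drawn: five atoms, two of them nitrogen. C1-N8 drops to a single bond. C9-C2 drops to a single bond as well. The sulfonyl carbon ends up next to the methylene carbon, and the methyl-bearing carbon next to the acylated nitrogen. The shape of the transition state we are following is exo.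

What do we want to know? How high is the climb? Where on the path does the top lie? And do the two new bonds close side by side, or one and then the other?

We need our conventions on the board. For energies, what follows is electronic energy at B3LYP-D3(BJ)/def2-SVP in the gas phase wherever nothing else is named, with each barrier counted from the complex of the two partners. For the bonding, charges are IAO charges and bond orders are Wiberg bond orders in the IAO basis.

Now we walk along the path from the reactant end. We stop in the middle of the bond-changing stretch and look at the two gaps between the partners, the carbon-carbon one and the nitrogen-carbon one. In the calculation, at 50% of the stretch of the path in which the bonds change the electronic energy at B3LYP-D3(BJ)/def2-SVP in the gas phase is 9.9 kcal/mol above the complex of the two partners, with C1-C9 at 2.36 Å (bond order 0.27), N5-C2 at 2.17 Å (0.33).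

Where is the top from here? We find that the transition state comes at 52% of the stretch of the path in which the bonds change. The climb itself comes out as a barrier of 10.0 kcal/mol in electronic energy above the complex of the two partners at B3LYP-D3(BJ)/def2-SVP in the gas phase. On the same geometries, the second method yields a barrier of 13.8 kcal/mol in electronic energy above the complex of the two partners at ωB97M-V/def2-TZVP//B3LYP-D3(BJ)/def2-SVP in the gas phase.

We move on past the top. The things to watch are again the two lengths and the two bond orders, and where the energy stands against our zero. The computed path shows that at 74% of the stretch of the path in which the bonds change the electronic energy at B3LYP-D3(BJ)/def2-SVP in the gas phase is 3.1 kcal/mol above the complex of the two partners, with C1-C9 at 1.99 Å (bond order 0.65), N5-C2 at 1.90 Å (0.64).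

That leaves the question of sequence, which we put to the whole path and not to any one stop on it. As for the two new bonds, along the path N5-C2 and C1-C9 change together.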